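Notes to self on what "the barrier" means for this one. Reaction as drawn: `c1cnccc1N(CCC)n1cc([CH:8]=[O:1])cc1.[C:10]1(CCCC[CH:7]=1)[N:6]1CCC[C@H]1[C:2]([OH:4])=O>>n1ccc(cc1)N(n1cc(cc1)[C@@H:8]([C@@H:7]1CCCC/[C:10]1=[N+:6]1\[C@H]([C:2](=O)[O-:4])CCC1)[OH:1])CCC`. C8 is the aldehyde carbon, double-bonded to O1 and attached to a five-membered ring with one nitrogen; that ring nitrogen carries a further nitrogen bearing a propyl group and a pyridine ring. C7 is a ring carbon of the enamine, double-bonded to C10, and C10 carries N6 of the proline ring. Next to N6 on that ring stands the carboxylic acid group, with C2, O4 and H4.

What happens here is an addition of a proline enamine to an aldehyde.

Reading the two sides against each other: C8-C7 forms, H4-O4 breaks and O1-H4 forms. C8-O1 drops to a single bond, C10-C7 becomes a single bond and N6-C10 turns into a double bond. In the product N6 carries a positive formal charge and O4 a negative one.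

Which number is the barrier, then, and how far apart do the candidates lie?

For these notes, the zero is the separate molecules, with gas-phase electronic energy, unless noted. The origin of energies and geometries is a neural network potential, OrbMol v2. The computation shows a barrier of 5.6 kcal/mol, in electronic energy, above the separated molecules. The path was followed from a single starting conformer.

The treatment of low modes after Grimme gives each vibration an entropy between that of a harmonic oscillator and that of a free rotor, closer to the rotor the softer the vibration, and keeps zero-point energy and enthalpy harmonic. Free energy (Grimme's treatment of low modes, 298 K, 1 atm) instead of electronic energy raises the barrier from the separated molecules by 14.7 kcal/mol. The second candidate is a barrier of 20.3 kcal/mol, in free energy, above the separate molecules.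

Now the zero. From where is the barrier counted? The two molecules apart are one zero; the pair sitting in a shared minimum is another. Counting from the two partners' complex instead of the separate molecules adds 11.1 kcal/mol to the electronic barrier. The third candidate is a barrier of 16.7 kcal/mol, in electronic energy, above the two partners' complex. The fourth is a barrier of 16.1 kcal/mol, in free energy, above the partners' complex.

This step has a 0.8 kcal/mol reaction energy, in electronic energy, from start to end of the path (counted from the reactants' complex, not from the isolated molecules). The potential stands in for ωB97M-V/def2-TZVPD. The energy of the saddle point was lowered by three tenths of a kcal/mol, a correction fitted to DFT on like steps.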